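A: Begin with what the forecaster could see. It had the two drawn structures, the bonds that change, the method and the medium. It had no length, no energy and no bond order from the calculation.

B: Then read me the structures.

A: The reactant is `CC(=O)ONC#N`, with labels `C[C:4](O[NH:7][C:3]#N)=[O:6]`. C4 is the carbonyl carbon and carries a methyl group, the carbonyl oxygen O6 and the ester oxygen. That ester oxygen is bonded to N7, and N7 bears one hydrogen and the cyano carbon C3.

B: And the product?

A: `C[C@@:4]1([O:6][C:3]#N)[NH:7]O1`. A ring of three atoms has closed: C4, N7 and the former ester oxygen. The cyano group now hangs on O6.

B: So which bonds change, one by one?

A: N7-C4 forms. C3-O6 forms. N7-C3 breaks. C4-O6 drops to a single bond. At the saddle point the reacting atoms C4, O6, C3 and N7 make a ring of four atoms.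

B: How did the forecaster argue toward a barrier?

A: The forecaster reasoned that C3 would have to be partly bonded to N7 and to O6 while N7 reaches for C4. It thought that the linear cyano carbon should overlap poorly with two partners. The forecaster argued that the methyl group on C4 would help little, and that the cyano group would make N7 a poor nucleophile. The forecaster concluded that the barrier should be high.

B: And the look of the transition state?

A: The forecaster judged that the product should lie well above the reactant, since a carbonyl group would be given up for a small ring with two heteroatoms. It reasoned that the saddle point should therefore resemble the product. The forecaster pictured N7-C3 as largely broken and much stretched, and it expected N7-C4 to be substantially formed but still long.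

B: Now the calculation. What does N7-C4 look like at the saddle point?

A: The optimised structure has N7-C4 measuring 1.47 Å at the transition state. The forecast of 1.75 Å for N7-C4 was 0.28 Å too long.

B: What is the end value of that bond?

A: The ring is finished with N7-C4 measuring 1.42 Å at the product end of the path.

B: And the bond that breaks?

A: It starts with N7-C3 measuring 1.35 Å at the reactant end of the path, and the saddle point shows N7-C3 measuring 1.57 Å at the transition state. On this distance, the forecast of 1.98 Å for N7-C3 was 0.41 Å too long.

B: What moves in the imaginary mode?

A: The mode has a single imaginary frequency of 567i cm-1. Within it, C3-O6 makes up 50% of the stretching of the three forming and breaking bonds in the imaginary mode, and N7-C4 makes up 6% of the stretching of the three forming and breaking bonds in the imaginary mode.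

B: How far have the bonds come?

A: A word on definitions: the charges are IAO charges and the bond orders are of Wiberg's kind, in the IAO basis, at B3LYP-D3(BJ)/def2-SVP. With these, N7-C4 has made 83% of its change in bond order at the transition state, and N7-C3 has made 39% of its change in bond order. For the new bond to oxygen, C3-O6 has made 55% of its change in bond order.

B: What is the mean?

A: On average the three forming and breaking bonds stand at 59% of their change in bond order. As to the place of the saddle point, the blind forecast that the transition state would be late does not hold: this is a central transition state.

B: That leaves the height. How are the energies counted?

A: By this convention: barriers are counted from the minimum at the reactant end of the path; unless something else is named they are given in electronic energy, in the gas phase, at ωB97M-V/def2-TZVP//B3LYP-D3(BJ)/def2-SVP. The product end comes with a 28.2 kcal/mol reaction energy in electronic energy between the minima at the two ends of the path at ωB97M-V/def2-TZVP//B3LYP-D3(BJ)/def2-SVP in the gas phase.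

B: And the climb?

A: The calculation finds a barrier in electronic energy above the minimum at the reactant end of the path at ωB97M-V/def2-TZVP//B3LYP-D3(BJ)/def2-SVP in the gas phase that comes to 78.0 kcal/mol. The blind forecast of 45.0 kcal/mol for the barrier in electronic energy above the minimum at the reactant end of the path at ωB97M-V/def2-TZVP//B3LYP-D3(BJ)/def2-SVP in the gas phase was 33.0 kcal/mol too low.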